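A: In `CC(=O)[N:8]=[S@:2](c1ccc(Cl)cc1)[CH2:6][C:1](C)=[CH2:5]>>CC(=O)[N:8]([CH2:5][C:1](C)=[CH2:6])[S:2]c1ccc(Cl)cc1`, C5-N8 forms and C6-S2 breaks. Along the carbon chain, C1-C6 rises to a double bond and C5-C1 drops to a single bond; at sulfur, S2-N8 also drops to a single bond.

B: Where does each carbon start?

A: C6 starts as the methylene group on S2, and C5 as the methylene end of the double bond. In the product, N8 carries C5, and the chlorophenyl group stays on S2. The acetyl group stays on N8, and the methyl group on C1.

B: And the name of the step?

A: As drawn, from left to right, this step is a [2,3] rearrangement of an allyl sulfilimine to an N-allyl sulfenamide.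

B: Where was the geometry found?

A: The saddle point and the minima on both sides were optimised at B3LYP-D3(BJ)/def2-SVP. Every other level is a single point on those geometries.

B: How high is the saddle point, and how much energy does the step release?

A: Here the level is B3LYP-D3(BJ)/def2-SVP in the gas phase, energies are told in electronic energy and a barrier is measured from the reactant at its lowest located minimum, save where something else is named. The calculation gives a barrier of 12.9 kcal/mol at B3LYP-D3(BJ)/def2-SVP in the gas phase, in electronic energy, above the reactant at its lowest located minimum. The step comes with a -30.2 kcal/mol reaction energy at B3LYP-D3(BJ)/def2-SVP in the gas phase, in electronic energy, between the reactant and the product, each at its lowest located minimum.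

B: How far do the numbers differ at other levels? Take them one functional after another, one basis set after another, beginning with B3LYP/def2-SVP.

A: That single point yields a barrier of 13.9 kcal/mol at B3LYP/def2-SVP//B3LYP-D3(BJ)/def2-SVP in the gas phase, in electronic energy, above the reactant at its lowest located minimum. Beside it stands a -32.3 kcal/mol reaction energy at B3LYP/def2-SVP//B3LYP-D3(BJ)/def2-SVP in the gas phase, in electronic energy, between the reactant and the product, each at its lowest located minimum.

B: What does B3LYP/6-31G(d) give?

A: There the saddle point has a barrier of 14.3 kcal/mol at B3LYP/6-31G(d)//B3LYP-D3(BJ)/def2-SVP in the gas phase, in electronic energy, above the reactant at its lowest located minimum. The two ends of the step are separated by a -29.2 kcal/mol reaction energy at B3LYP/6-31G(d)//B3LYP-D3(BJ)/def2-SVP in the gas phase, in electronic energy, between the reactant and the product, each at its lowest located minimum. With B3LYP-D3(BJ)/def2-SVP as the reference, B3LYP/6-31G(d)//B3LYP-D3(BJ)/def2-SVP gives a barrier, counted from the reactant at its lowest located minimum, that is 1.4 kcal/mol higher, in electronic energy in the gas phase.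

B: And B3LYP-D3(BJ)/6-31G(d)?

A: This single point returns a barrier of 13.2 kcal/mol at B3LYP-D3(BJ)/6-31G(d)//B3LYP-D3(BJ)/def2-SVP in the gas phase, in electronic energy, above the reactant at its lowest located minimum. With it comes a -27.1 kcal/mol reaction energy at B3LYP-D3(BJ)/6-31G(d)//B3LYP-D3(BJ)/def2-SVP in the gas phase, in electronic energy, between the reactant and the product, each at its lowest located minimum. With B3LYP-D3(BJ)/def2-SVP as the reference, B3LYP-D3(BJ)/6-31G(d)//B3LYP-D3(BJ)/def2-SVP moves the barrier, counted from the reactant at its lowest located minimum, by no more than 0.3 kcal/mol, in electronic energy in the gas phase: the two values count as about the same.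

B: What about M06-2X/6-31G(d)?

A: The same saddle point now carries a barrier of 19.0 kcal/mol at M06-2X/6-31G(d)//B3LYP-D3(BJ)/def2-SVP in the gas phase, in electronic energy, above the reactant at its lowest located minimum. The step has a -30.4 kcal/mol reaction energy at M06-2X/6-31G(d)//B3LYP-D3(BJ)/def2-SVP in the gas phase, in electronic energy, between the reactant and the product, each at its lowest located minimum. With B3LYP-D3(BJ)/def2-SVP as the reference, M06-2X/6-31G(d)//B3LYP-D3(BJ)/def2-SVP gives a barrier, counted from the reactant at its lowest located minimum, that is 6.1 kcal/mol higher, in electronic energy in the gas phase.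

B: That leaves PBE0-D3(BJ)/def2-TZVP.

A: Its single point yields a barrier of 19.7 kcal/mol at PBE0-D3(BJ)/def2-TZVP//B3LYP-D3(BJ)/def2-SVP in the gas phase, in electronic energy, above the reactant at its lowest located minimum. For the whole step there is a -22.2 kcal/mol reaction energy at PBE0-D3(BJ)/def2-TZVP//B3LYP-D3(BJ)/def2-SVP in the gas phase, in electronic energy, between the reactant and the product, each at its lowest located minimum. With B3LYP-D3(BJ)/def2-SVP as the reference, PBE0-D3(BJ)/def2-TZVP//B3LYP-D3(BJ)/def2-SVP gives a barrier, counted from the reactant at its lowest located minimum, that is 6.8 kcal/mol higher, in electronic energy in the gas phase.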